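What could the forecaster see, and what could it not? It saw the structures, the bonds that change, the level and the medium, and it saw no number of the calculation. The drawing is this: `Clc1c(CCc2ccccc2)c(Cl)cc(Cl)[c:4]1[O-:7].Fc1ccc([CH2:8][Br:3])cc1>>Fc1ccc([CH2:8][O:7][c:4]2c(Cl)c(CCc3ccccc3)c(Cl)cc2Cl)cc1.[Br-:3]`. In kind, the step is a halide displacement at carbon by an aryloxide. As drawn, O7 carries the negative charge and stands on the ring carbon C4, and both ring neighbours of C4 bear chlorine. C8 is the methylene carbon of the fluorobenzyl bromide and bears Br3. O7-C8 forms and C8-Br3 breaks.

What has to be known is how high the climb is and how long those two bonds are at the saddle point. The forecaster pictured O7 attacking C8 from the back while bromide left on the opposite side. It judged that a plain phenoxide would face a low barrier. The forecaster reasoned that this nucleophile would be a poor one because its charge would be spread into the ring and drained by the three chlorines. It expected that weakness to raise the barrier. The forecaster thought the free energy correction would be small.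

For the geometry, the forecaster reasoned that the step would be only moderately exergonic because the oxygen anion would be nearly as stabilised as bromide. It expected a fairly central transition state, and it thought the benzylic carbon would favour long partial bonds. Both O7-C8 and C8-Br3 should then be clearly stretched.

Do the numbers support any of that? The neural network potential OrbMol v2 provided both energies and geometries. Barriers start from the complex of the two partners, in gas-phase free energy (low modes after Grimme, at 298 K and 1 atm), unless noted. How high is the climb? The calculation yields a barrier of 16.2 kcal/mol. The blind forecast of 15.0 kcal/mol for the barrier was 1.2 kcal/mol too low. One initial conformer underlies the barrier.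

What, then, does the saddle point look like? Charges and Wiberg bond orders are those of GFN2-xTB. Its two changing bonds appear as O7-C8 with a bond order of 0.29 at the transition state and C8-Br3 with a bond order of 0.47. On the ring side of the oxygen stands O7-C4 with a bond order of 1.35. And the charge on the two partners? The substrate has given up charge at the saddle point, and the fluorobenzyl bromide has taken up charge at the transition state.

Bond orders are one measure; what about the distances themselves? For the breaking bond, the reactant has C8-Br3 of length 1.98 Å at the reactant end of the path. The computed saddle point has C8-Br3 at 2.52 Å at the transition state. The guess of 2.42 Å for C8-Br3 proved 0.10 Å too short.

One distance remains to be checked. The product has O7-C8 of length 1.46 Å in the path's last minimum. The computed saddle point shows an O7-C8 separation of 2.02 Å at the saddle point. The forecast of 2.03 Å for O7-C8 came out 0.01 Å too long. The potential aims to copy ωB97M-V with def2-TZVPD.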